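In `C/[N+:4]([O-:7])=[CH:2]/C1CC1` a cyclopropyl group sits on C2, the carbon end of the C2-N4 double bond; N4 bears a methyl group and a formal positive charge, and O7, bonded to N4, bears a formal negative charge. In `C/[N+:4]([O-:7])=[CH:2]/c1cccs1` all of these atoms are kept, and a 2-thienyl group stands on C2 in place of the cyclopropyl group. The partner `C[C:5]#[CH:1]` is the same for both: C5 carries a methyl group, C1 a hydrogen, and the two are joined by a triple bond. The reaction as drawn for the cyclopropyl member is `C/[N+:4]([O-:7])=[CH:2]/C1CC1.C[C:5]#[CH:1]>>C[N:4]1[O:7][CH:1]=[C:5](C)[C@@H:2]1C1CC1`, and the 2-thienyl member runs through the same atoms. Two bonds form, C2-C5 and O7-C1. C2-N4 drops to a single bond, and C5-C1 ends as a double bond in a ring of five atoms: N4, O7, C1, C5 and C2. The change sits directly on C2, an atom that gains a bond, and O7, the other atom of this partner that gains one, lies beyond N4.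

What does replacing the cyclopropyl group by the 2-thienyl group do to the barrier? Does the replacement show up at C2-C5, the bond on the substituted carbon, or at O7-C1, at the other end of the closing ring, and where does the step end in each member? The level is ωB97M-V/def2-TZVP//B3LYP-D3(BJ)/def2-SVP in the gas phase, the energies are given in electronic energy and a barrier is counted from the complex of the two partners, unless something else is named. In the calculation, going from the cyclopropyl member to the 2-thienyl member raises the barrier in electronic energy above the complex of the two partners at ωB97M-V/def2-TZVP//B3LYP-D3(BJ)/def2-SVP in the gas phase by 1.2 kcal/mol, from 22.4 kcal/mol to 23.6 kcal/mol.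

Bond orders are Wiberg bond orders in the IAO basis, at B3LYP-D3(BJ)/def2-SVP. The two saddle points come next, one member at a time. The optimised cyclopropyl saddle point shows lengths of 2.22 Å for C2-C5 and 2.08 Å for O7-C1 at the transition state of the cyclopropyl member. The optimised 2-thienyl saddle point shows lengths of 2.21 Å for C2-C5 and 2.02 Å for O7-C1 at the transition state of the 2-thienyl member. The carbon that bears the group is the place to begin. How long is C2-C5 in each member, what share of its change in bond order has it made, and what share has O7-C1 made? The two members are about the same in the C2-C5 distance, the share of its change in bond order that C2-C5 has made and the share of its change in bond order that O7-C1 has made, all at the transition state. How long is O7-C1 in each member? O7-C1 at the transition state of the cyclopropyl member, 2.08 Å, is longer than that bond at the transition state of the 2-thienyl member, 2.02 Å. For the cyclopropyl member the two new bonds can also be set against each other: at the transition state of the cyclopropyl member, C2-C5 and O7-C1 are about equally far along. Where on the path does the saddle point stand? The transition state is early in both members. Now the end of the path, the ring product of each member. The reaction energy in electronic energy between the minima at the two ends of the path at ωB97M-V/def2-TZVP//B3LYP-D3(BJ)/def2-SVP in the gas phase for the cyclopropyl member, -40.9 kcal/mol, is lower than that for the 2-thienyl member, -37.7 kcal/mol. The two saddle points also carry a second pair of barriers. The cyclopropyl member has a barrier of 19.7 kcal/mol in electronic energy above the complex of the two partners at B3LYP-D3(BJ)/def2-SVP in the gas phase for the cyclopropyl member. The 2-thienyl member has a barrier of 21.1 kcal/mol in electronic energy above the complex of the two partners at B3LYP-D3(BJ)/def2-SVP in the gas phase for the 2-thienyl member. Does the O7-C1 distance at the transition state go along with the barrier in this pair?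

In this pair the lower barrier in electronic energy above the complex of the two partners at ωB97M-V/def2-TZVP//B3LYP-D3(BJ)/def2-SVP in the gas phase goes with the longer O7-C1 distance at the transition state.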